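`COc1ccc([C:5]2=[CH:7][C@@H:3]3O[C@H:4]2[CH:1]=[CH:6]3)cc1`

In the bicyclic reactant a methoxy-bearing phenyl ring stands on C5, and C5 carries a double bond to C7. C5 is bonded directly to C4 and reaches C3 through C7. C3 and C4 each carry one hydrogen and are linked by the bridging oxygen. C3 is also bonded to C6 and C4 to C1, and C1-C6 is a double bond forming the remaining two-carbon bridge. The reaction as drawn is `COc1ccc([C:5]2=[CH:7][C@@H:3]3O[C@H:4]2[CH:1]=[CH:6]3)cc1>>COc1ccc(-[c:5]2[cH:7][cH:3]o[cH:4]2)cc1.[CH:6]#[CH:1]`. The step drawn here, read from left to right, is a retro-Diels-Alder loss of an alkyne from a 7-oxanorbornadiene to a furan. Two bonds break, C3-C6 and C4-C1. On the right, C1 and C6 are the two carbons of the alkyne, and C5 holds the aryl ring on the furan.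

The forecaster reasoned that the electrons of both breaking bonds would shift in one cyclic movement into the new triple bond and the furan ring, and it expected a path in one stage. The forecaster argued that two bonds would have to stretch considerably before the oxygen ring gained any stabilisation, and it thought this would govern the height of the barrier. The forecaster judged that bond breaking and pi bond formation would both have come part of the way at the transition state, so it expected a central transition state. The forecaster reasoned that stretching C3-C6 would leave radical or cationic character at C3 that the aryl ring on C5 could delocalize through C7. It reasoned that C4 would have no such help, and it expected C3-C6 to lengthen earlier than C4-C1.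

What follows is electronic energy at B3LYP-D3(BJ)/def2-SVP in the gas phase wherever nothing else is named, with each barrier counted from the minimum at the reactant end of the path. By bond order is meant the Wiberg bond order in the IAO basis, by charge the IAO charge. The bonds to look at along the path are C3-C6 and C4-C1, the two drawn as breaking. 3% into the stretch of the path in which the bonds change, the electronic energy at B3LYP-D3(BJ)/def2-SVP in the gas phase stands at 6.0 kcal/mol above the minimum at the reactant end of the path; C3-C6 is 1.72 Å long (bond order 0.89), C4-C1 is 1.62 Å long (0.92). The same two bonds, C3-C6 and C4-C1, are the ones to read at the next point. 51% into that stretch the energy stands at 37.1 kcal/mol; C3-C6 is 2.22 Å long (bond order 0.38), C4-C1 is 2.08 Å long (0.44). At 51% of that stretch the path is not yet at its end: the energy there lies 25.8 kcal/mol above the minimum at the product end of the path. The calculation gives a reaction energy of 11.3 kcal/mol in electronic energy between the minima at the two ends of the path at B3LYP-D3(BJ)/def2-SVP in the gas phase.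

How high is the climb? It comes out as a barrier of 37.2 kcal/mol in electronic energy above the minimum at the reactant end of the path at B3LYP-D3(BJ)/def2-SVP in the gas phase. Beside it stands a barrier of 41.8 kcal/mol in electronic energy above the minimum at the reactant end of the path at ωB97M-V/def2-TZVP//B3LYP-D3(BJ)/def2-SVP in the gas phase. The blind forecast of 30.0 kcal/mol for the barrier in electronic energy above the minimum at the reactant end of the path at B3LYP-D3(BJ)/def2-SVP in the gas phase lies 7.2 kcal/mol under the calculated value.

Where does the transition state lie? The transition state comes at 52% of the stretch of the path in which the bonds change. The blind forecast that the transition state would be central holds: judged by how far the bond changes have come, the transition state is central.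

How do the bond changes run along the path? The forecast that the path would run in one stage holds: along the path the bonds change in one stage.

And in what sequence do C3-C6 and C4-C1 change? C3-C6 is half changed at 43% of the stretch of the path in which the bonds change, and C4-C1 is half changed at 48% of that stretch. The blind forecast that C3-C6 would change before C4-C1 along the path stays open: the calculation does not settle it.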